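The bonds to be made and unmade stand in `CC(C)/[CH:4]=[S+:9]/[O-:8].CN(C)C(=O)[CH:3]=[CH2:6]>>CC(C)[C@@H:4]1[S:9][O:8][CH2:6][C@H:3]1C(=O)N(C)C`. C4-C3 is a new bond, and O8-C6 is a new bond. C4-S9 drops to a single bond, and C3-C6 drops to a single bond. C4 stays joined to S9 and C3 stays joined to C6, so nothing in the drawing comes apart.

What does each reactant bring to these bonds? `CC(C)/[CH:4]=[S+:9]/[O-:8]` carries an isopropyl group and one hydrogen on C4, a double bond from C4 to S9, and O8 on S9, with a formal plus on S9 and a formal minus on O8. `[CH2:6]=[CH:3]C(=O)N(C)C` carries the dimethylamide group on C3, and C3 is doubly bonded to the methylene end, C6.

Which end meets which? C4 joins the carbon that bears the dimethylamide group, and O8 joins the methylene end. The chain of C4, S9 and O8 from one reactant thus closes on the pair C3 and C6 from the other at both of its ends.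

What does the product look like? `CC(C)[C@@H:4]1[S:9][O:8][CH2:6][C@H:3]1C(=O)N(C)C` is a saturated ring of five atoms, with C4, S9, O8, C6 and C3 in that order around it. The isopropyl group stands on C4 and the dimethylamide group on its ring neighbour C3. Both formal charges are gone, and S9 now has two single bonds, one to C4 and one to O8.

What shape does the step take at its saddle point? The transition state is exo, with the amide carbonyl group s-trans to the reacting C3-C6 double bond, and the reacting atoms form a ring of five atoms there. C4-C3 and O8-C6 form in the same step.

How high is this saddle point?

Each number in a solvent rests on single points at the gas-phase geometries, in electronic energy at B3LYP-D3(BJ)/def2-SVP, and is set against the gas phase; the barrier is counted from the complex of the two partners; up to 0.5 kcal/mol counts as about the same.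

The calculation gives a barrier of 16.6 kcal/mol in the gas phase.

For acetonitrile, the conductor-like model raises the barrier by 0.2 kcal/mol; SMD lowers it by 0.4 kcal/mol: both count as about the same as in the gas phase.

For toluene, the conductor-like model raises the barrier by 0.2 kcal/mol; SMD lowers it by 0.4 kcal/mol: both count as about the same as in the gas phase.

Between the two solvents in the conductor-like model the barrier differs by 0.0 kcal/mol, which counts as about the same.

Charges are IAO charges.

The labelled atoms are C3 and C6 of the carbon-carbon double bond of the amide, and C4, S9 and O8 of the other reactant; at them C4-C3 and O8-C6 form, C4-S9 and C3-C6 drop to single bonds, and S9-O8, drawn single on both sides, changes in computed order alone.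

Signs aside, the labelled atoms bear 0.50 e less charge at the transition state than at the reactant end of the path.

In every 100 steps computed alike whose labelled atoms bear over 0.10 e less charge, signs aside, at the transition state, acetonitrile in the conductor-like model lowers the barrier in 30, raises it in 35 and leaves it about the same in 35: this step belongs to the 35 with about the same barrier; in SMD acetonitrile leaves this step's barrier about the same. The def2-SVP basis is too small for the bonds of oxidised sulfur. B3LYP-D3(BJ)/def2-SVP puts this step's gas-phase barrier too low: on the same geometries ωB97M-V/def2-TZVP gives 24.7 kcal/mol.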